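What happens, bond by bond, when this diazo compound meets this alkene?

Let us take it slowly and begin with the drawing itself: `COC(=O)[C:6](C(C)=O)=[N+:4]=[N-:5].C/[CH:2]=[CH:7]\OC(F)(F)F>>COC(=O)[C@@:6]1(C(C)=O)[N:4]=[N:5][C@@H:7](OC(F)(F)F)[C@H:2]1C`. Take your time over this part, since all of it can be read from the structures. Look at the left-hand partner. C6 carries no hydrogen; it bears an ester group and an acetyl group, and it is double-bonded to N4, which is double-bonded in turn to N5. N4 has the formal positive charge and N5 the formal negative one. N5 stands at the end of the chain, with nothing else bonded to it. Now the other partner. C2 and C7 share the double bond. C2 bears a methyl group and one hydrogen, and C7 bears one hydrogen and the oxygen of a trifluoromethoxy group. The methyl group and that oxygen are drawn on the same side of the double bond.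

Now compare the right-hand side of the drawing. Two bonds form: C6-C2 and N5-C7. Read round from C6 through N4, N5, C7 and C2 and you arrive back at C6, so a ring closes. The drawn product holds a five-membered ring. C6-N4 drops to a single bond, and C2-C7 drops to a single bond. The ester and acetyl groups stay on C6, the methyl group stays on C2, and the trifluoromethoxy group stays on C7. C6, C2 and C7 each carry a stereo mark in the drawn product.

The step drawn here, read from left to right, is a 1,3-dipolar cycloaddition of a diazo compound to an alkene.

Numbers come in from here, and two conventions go with them. Unless something else is named, barriers are counted from the complex of the two partners and given in electronic energy, in the gas phase, at B3LYP-D3(BJ)/def2-SVP. Bond orders are Wiberg bond orders in the IAO basis.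

Now walk along the path and keep your eyes on C6-C2 and N5-C7. 1% of the way along the stretch of the path in which the bonds change, the electronic energy at B3LYP-D3(BJ)/def2-SVP in the gas phase lies 16.8 kcal/mol above the complex of the two partners; C6-C2 measures 2.67 Å (bond order 0.05), N5-C7 measures 2.47 Å (0.06). Where does the transition state lie? The transition state lies at 47% of the stretch of the path in which the bonds change. And how far have the bond changes come there? Judged by how far the bond changes have come at the transition state, 42% on average (under 40% early, over 60% late), the transition state is central; the per cent of the stretch says where it lies on the way, which is another measure. How high is the barrier? The calculation finds a barrier that comes to 31.1 kcal/mol above the complex of the two partners, in electronic energy at B3LYP-D3(BJ)/def2-SVP in the gas phase. Beside it stands a barrier that comes to 33.4 kcal/mol above the complex of the two partners, in electronic energy at ωB97M-V/def2-TZVP//B3LYP-D3(BJ)/def2-SVP in the gas phase. Along the path the bonds change in one stage.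

Beyond the transition state, keep watching C6-C2 and N5-C7. 73% of the way along the stretch of the path in which the bonds change, the electronic energy at B3LYP-D3(BJ)/def2-SVP in the gas phase lies 21.8 kcal/mol above the complex of the two partners; C6-C2 measures 1.97 Å (bond order 0.69), N5-C7 measures 1.75 Å (0.77). The path goes on beyond the point at 73% of that stretch: the energy there is still 29.0 kcal/mol above the minimum at the product end of the path. The calculation gives a reaction energy of -7.2 kcal/mol between the minima at the two ends of the path, in electronic energy at B3LYP-D3(BJ)/def2-SVP in the gas phase. With the geometries unchanged, a better level, ωB97M-V/def2-TZVP, gives this step a reaction energy of -15.3 kcal/mol.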